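I start with the drawing: `O=c1c(C(=O)N(c2[c:1]c(C(N)=O)ccc2Cl)C[CH:3]=[CH2:9])cc2c(nc(nc2)OC)[nH]1>>C(c1cc2c([nH]c1=O)nc(nc2)OC)(N1C[C@H:3]([c:1]2c1c(ccc2C(=O)N)Cl)[CH2:9])=O`. C1 is an aryl carbon with an open valence. One neighbour carries the carboxamide group. The other neighbour carries the nitrogen, and the chlorine sits on the next ring carbon beyond it. That nitrogen bears an acyl group and the allyl group. C3 is the inner alkene carbon of that allyl group. C9 is its methylene end. The drawing shows an attack of an aryl radical on an allyl group that closes a five-membered ring. One bond forms: C3-C1. C9-C3 becomes a single bond. In the product the open valence sits on C9, outside the new ring.

What should the barrier be? The forecaster reasoned that the aryl radical would be highly reactive. It reasoned that a strong sigma bond would replace a pi bond. The forecaster expected an early transition state with a long forming bond. It also expected only a small intrinsic barrier for addition to an unactivated alkene. The forecaster thought that lost rotational freedom in the allyl arm would add an entropy penalty to the free energy.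

I go to the transition state and commit to the forming bond. The optimised structure has a C3-C1 length of 2.26 Å in the transition state. The guess of 2.30 Å for C3-C1 was 0.04 Å too long. The alkene bond comes next. For it I note a C9-C3 separation of 1.33 Å at the path's reactant end, C9-C3 at 1.35 Å at the transition state and C9-C3 at 1.48 Å at the product end of the path. Beside it stands C3-C1 at 1.53 Å at the path's product end.

Now the height of the step. The measure is gas-phase free energy (Grimme's treatment of low modes, at 298 K and 1 atm), from the minimum at the start of the path. The source of both energies and geometries is OrbMol v2, a neural network potential. The calculation finds a barrier of 4.5 kcal/mol. The blind forecast of 7.0 kcal/mol for the barrier lay 2.5 kcal/mol too high. I close the step with a -27.9 kcal/mol reaction energy between the two end minima. The path was traced from one initial conformer. The potential mimics ωB97M-V/def2-TZVPD.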